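`CO[C:6]1=[C:7](c2ccccn2)[CH2:3][N:9]=[N:8][CH2:4]1>>CO[C:6]([C:7](c1ccccn1)=[CH2:3])=[CH2:4].[N:9]#[N:8]`

`CO[C:6]1=[C:7](c2ccncc2)[CH2:3][N:9]=[N:8][CH2:4]1>>CO[C:6]([C:7](c1ccncc1)=[CH2:3])=[CH2:4].[N:9]#[N:8]`

Read from left to right, both reactions drawn here are of one class: each is a retro-Diels-Alder loss of dinitrogen from a 3,6-dihydropyridazine to a diene.

The 2-pyridyl member and the 4-pyridyl member share one ring and one set of bond changes. Each reactant is a six-membered ring of four carbons and two nitrogens, running C6, C7, C3, N9, N8, C4 and back to C6. N9 and N8 are joined by a double bond, as are C6 and C7, while C3 and C4 are methylene carbons. A methoxy group stands on C6. In both members C3-N9 and C4-N8 break, and no bond joins atoms that were unbonded in the reactant. In the same step C3-C7 and C6-C4 each rise to a double bond, C7-C6 drops to a single bond, and N8-N9 rises to a triple bond. The products are dinitrogen, made of N8 and N9, and an open-chain diene with the carbon sequence C3, C7, C6, C4. The one group that is changed is the pyridyl ring on C7. C7 is bonded to C3, so this group sits next to a breaking bond. In the 2-pyridyl member the pyridine nitrogen is adjacent to the ring carbon bonded to C7; in the 4-pyridyl member it stands opposite that carbon.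

The energies at both levels rest on the geometries optimised at B3LYP-D3(BJ)/def2-SVP; no lower barrier is named where the two lie within 1.0 kcal/mol; the two barriers have the same kind of zero: the reactant at its lowest located minimum; the barriers are given in electronic energy, in the gas phase.

At M06-2X/def2-TZVP the calculation gives 12.6 kcal/mol for the 2-pyridyl member and 11.8 kcal/mol for the 4-pyridyl member; the gap, 0.8 kcal/mol, is too close to call.

The 2-pyridyl member's barrier stands at 13.7 kcal/mol and the 4-pyridyl member's at 12.6 kcal/mol at ωB97M-V/def2-TZVP; the gap is 1.1 kcal/mol, and the lower barrier is the 4-pyridyl member's.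

Going from M06-2X/def2-TZVP to ωB97M-V/def2-TZVP, the barrier of the 2-pyridyl member moves by +1.1 kcal/mol, that of the 4-pyridyl member by +0.8 kcal/mol; with its sign, as the 4-pyridyl member's barrier less the 2-pyridyl member's, the gap reads -0.8 kcal/mol and then -1.1 kcal/mol: a move of 0.3 kcal/mol.

Among 315 counted pairs that 253 reactions of the class form, the median size of a barrier's move is 1.1 kcal/mol, that of a gap's move 0.2 kcal/mol; 0.3 kcal/mol or less is the move of eight gaps in ten; taken over the 146 pairs whose gap is called at M06-2X/def2-TZVP: the same order at ωB97M-V/def2-TZVP in 133, the other order in none, too close to call in 13; the class's count takes in this pair too.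

Turning to a further pair of the class, the estimate of the gap at ωB97M-V/def2-TZVP is the gap at M06-2X/def2-TZVP, to within 0.3 kcal/mol in eight cases of ten; against a gap's 0.2 kcal/mol, a barrier's own median move is 1.1 kcal/mol: twice as much or more; none of these numbers says how accurate either level is.

For this pair the gap's move is 0.3 kcal/mol: within the 0.3 kcal/mol that covers eight cases of ten; and an order that cannot be called at M06-2X/def2-TZVP is called at ωB97M-V/def2-TZVP: the lower barrier is the 4-pyridyl member's.

How often such an estimate holds was counted on some computed cases of the class; for further cases it may hold less often.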